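Two bonds have to go in the step `O=[C:4]1[CH2:9][C@@:6](c2cccnc2)(C(F)(F)F)[O:5]1>>O=[C:4]=[O:5].FC(F)(F)[C:6](c1cccnc1)=[CH2:9]`. C9-C4 breaks and C6-O5 breaks. C9-C6 rises to a double bond, and O5-C4 rises to a double bond. The step drawn here, read from left to right, is a loss of carbon dioxide from a beta-lactone ([2+2] cycloreversion to an alkene).

In the reactant, C4, C9, C6 and O5 make up a four-membered ring, and C4 also carries a second oxygen outside that ring. C6 bears the trifluoromethyl group and a pyridine ring, and C9 is a methylene carbon. On the product side, C4 ends up with its two oxygens as carbon dioxide, and C6 and C9 are the two carbons of the alkene. How high is the saddle point that joins these two sides? How does that height differ from one level of theory to another? And what reaction energy comes with each level?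

The saddle point and the minima on both sides were optimised at B3LYP-D3(BJ)/def2-SVP in the gas phase, and five further levels are single points on those geometries. Barriers are counted from the reactant at its lowest located minimum; unless something else is named they are given in electronic energy, in the gas phase, at B3LYP-D3(BJ)/def2-SVP.

The shifts come first, one single point at a time. The first single point keeps the basis set of the optimisation: going from B3LYP-D3(BJ)/def2-SVP to PBE0-D3(BJ)/def2-SVP//B3LYP-D3(BJ)/def2-SVP, in electronic energy in the gas phase, raises the barrier, counted from the reactant at its lowest located minimum, by 5.3 kcal/mol. The second keeps that basis set as well: going from B3LYP-D3(BJ)/def2-SVP to ωB97X-D/def2-SVP//B3LYP-D3(BJ)/def2-SVP, in electronic energy in the gas phase, raises the barrier, counted from the reactant at its lowest located minimum, by 8.6 kcal/mol. A change of basis set alone separates the third from the second: going from B3LYP-D3(BJ)/def2-SVP to ωB97X-D/def2-TZVP//B3LYP-D3(BJ)/def2-SVP, in electronic energy in the gas phase, raises the barrier, counted from the reactant at its lowest located minimum, by 5.9 kcal/mol. Two further single points share the basis set of the third, and for the first of these two, going from B3LYP-D3(BJ)/def2-SVP to ωB97M-V/def2-TZVP//B3LYP-D3(BJ)/def2-SVP, in electronic energy in the gas phase, raises the barrier, counted from the reactant at its lowest located minimum, by 6.8 kcal/mol. For the other, going from B3LYP-D3(BJ)/def2-SVP to M06-2X/def2-TZVP//B3LYP-D3(BJ)/def2-SVP, in electronic energy in the gas phase, raises the barrier, counted from the reactant at its lowest located minimum, by 7.6 kcal/mol.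

Now the barriers themselves, in the same sequence. The calculation assigns the optimised saddle point a 38.2 kcal/mol barrier in electronic energy above the reactant at its lowest located minimum at B3LYP-D3(BJ)/def2-SVP in the gas phase. The first single point gives a 43.5 kcal/mol barrier in electronic energy above the reactant at its lowest located minimum at PBE0-D3(BJ)/def2-SVP//B3LYP-D3(BJ)/def2-SVP in the gas phase, and the second gives a 46.8 kcal/mol barrier in electronic energy above the reactant at its lowest located minimum at ωB97X-D/def2-SVP//B3LYP-D3(BJ)/def2-SVP in the gas phase. The third yields a 44.1 kcal/mol barrier in electronic energy above the reactant at its lowest located minimum at ωB97X-D/def2-TZVP//B3LYP-D3(BJ)/def2-SVP in the gas phase, and the fourth yields a 45.0 kcal/mol barrier in electronic energy above the reactant at its lowest located minimum at ωB97M-V/def2-TZVP//B3LYP-D3(BJ)/def2-SVP in the gas phase. The fifth arrives at a 45.8 kcal/mol barrier in electronic energy above the reactant at its lowest located minimum at M06-2X/def2-TZVP//B3LYP-D3(BJ)/def2-SVP in the gas phase.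

The two sides of the step, carbon dioxide with the alkene against the four-membered ring, remain to be compared. For the optimised minima, the calculation arrives at a reaction energy in electronic energy between the separate, relaxed molecules of the two sides at B3LYP-D3(BJ)/def2-SVP in the gas phase that comes to -10.8 kcal/mol. The first two single points return a reaction energy in electronic energy between the separate, relaxed molecules of the two sides at PBE0-D3(BJ)/def2-SVP//B3LYP-D3(BJ)/def2-SVP in the gas phase that comes to -3.7 kcal/mol and a reaction energy in electronic energy between the separate, relaxed molecules of the two sides at ωB97X-D/def2-SVP//B3LYP-D3(BJ)/def2-SVP in the gas phase that comes to -6.4 kcal/mol. The third returns a reaction energy in electronic energy between the separate, relaxed molecules of the two sides at ωB97X-D/def2-TZVP//B3LYP-D3(BJ)/def2-SVP in the gas phase that comes to -11.9 kcal/mol, and the fourth returns a reaction energy in electronic energy between the separate, relaxed molecules of the two sides at ωB97M-V/def2-TZVP//B3LYP-D3(BJ)/def2-SVP in the gas phase that comes to -9.6 kcal/mol. The fifth returns a reaction energy in electronic energy between the separate, relaxed molecules of the two sides at M06-2X/def2-TZVP//B3LYP-D3(BJ)/def2-SVP in the gas phase that comes to -11.6 kcal/mol.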